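`C/N=C1/C[O:8][CH2:9][O:4]1`

Three atoms make up the ring in which the bonds change at the saddle point: O4, C9 and H9. In the reactant `C/N=C1/C[O:8][CH2:9][O:4]1` the carbon C9 sits between the two ring oxygens O4 and O8 and carries H9.

What has to happen to reach `C/N=C(/C[O+:8]=[CH-:9])[OH:4]`? The bond C9-H9 breaks and the bond O4-H9 forms, so the hydrogen passes from carbon to the neighbouring oxygen. In the same step C9-O4 breaks, and the five-membered ring of the reactant opens. The product is drawn with a hydroxyl group at O4, a positive formal charge on O8 and a negative one on C9, which keeps one hydrogen. O8-C9 rises to a double bond in the drawn product.

How high does such a step lie, and from where is the height counted? As a convention for what comes next, energies are given in electronic energy at B3LYP-D3(BJ)/def2-SVP in the gas phase, unless something else is named, and a barrier is counted from the minimum at the reactant end of the path. The saddle point and the minima on both sides were optimised at that level, and every other level is a single point on those geometries.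

What does the geometry's own level give? For the hydrogen shift with ring opening the calculation gives a barrier of 81.4 kcal/mol in electronic energy above the minimum at the reactant end of the path at B3LYP-D3(BJ)/def2-SVP in the gas phase. Between the end points it gives a reaction energy of 64.7 kcal/mol in electronic energy between the minima at the two ends of the path at B3LYP-D3(BJ)/def2-SVP in the gas phase.

What remains when the same functional and basis set are used but the dispersion term is left off? The calculation then gives a barrier of 82.0 kcal/mol in electronic energy above the minimum at the reactant end of the path at B3LYP/def2-SVP//B3LYP-D3(BJ)/def2-SVP in the gas phase. Against the starting value, going from B3LYP-D3(BJ)/def2-SVP to B3LYP/def2-SVP//B3LYP-D3(BJ)/def2-SVP, in electronic energy in the gas phase, moves the barrier, counted from the minimum at the reactant end of the path, by 0.6 kcal/mol, which counts as about the same. For the two ends it gives a reaction energy of 64.6 kcal/mol in electronic energy between the minima at the two ends of the path at B3LYP/def2-SVP//B3LYP-D3(BJ)/def2-SVP in the gas phase.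

What does the other functional with the other basis set say of the two ends of the path? There the calculation gives a reaction energy of 65.4 kcal/mol in electronic energy between the minima at the two ends of the path at M06-2X/def2-TZVP//B3LYP-D3(BJ)/def2-SVP in the gas phase.

And how high is the saddle point there? The calculation gives a barrier of 87.0 kcal/mol in electronic energy above the minimum at the reactant end of the path at M06-2X/def2-TZVP//B3LYP-D3(BJ)/def2-SVP in the gas phase. By the calculation, going from B3LYP-D3(BJ)/def2-SVP to M06-2X/def2-TZVP//B3LYP-D3(BJ)/def2-SVP, in electronic energy in the gas phase, raises the barrier, counted from the minimum at the reactant end of the path, by 5.5 kcal/mol.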